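`c1ccc([N+:8](=[CH2:1])[O-:4])cc1.COC[C:6]#[C:5]C`

Five atoms make up the ring of the reacting atoms at the saddle point: C1, N8 and O4 from one molecule, C5 and C6 from the other. The step as drawn is `c1ccc([N+:8](=[CH2:1])[O-:4])cc1.COC[C:6]#[C:5]C>>COC[C:6]1=[C:5](C)[CH2:1][N:8](c2ccccc2)[O:4]1`. The step drawn here, read from left to right, is a 1,3-dipolar cycloaddition of a nitrone to an alkyne.

Which bonds change? The nitrone carries a phenyl group on N8. C1 is a methylene end, double-bonded to N8, and O4 bears the negative formal charge, with the positive one on N8. The alkyne has a methyl group on C5 and a methoxymethyl group on C6. Two bonds form, C1-C5 and O4-C6. C1-N8 drops to a single bond, and C5-C6 drops to a double bond. The product carries neither formal charge.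

Where do the structures come from? The saddle point and the minima on both sides were optimised at B3LYP-D3(BJ)/def2-SVP in the gas phase. Every other level named below is a single point on those geometries.

How high is the barrier at the geometry's own level, what do the other levels give, and by how much does each differ from it? Energies are given in electronic energy at B3LYP-D3(BJ)/def2-SVP in the gas phase and a barrier is counted from the separated molecules, unless something else is named. For this step the calculation has a barrier of 5.2 kcal/mol in electronic energy above the separated molecules at B3LYP-D3(BJ)/def2-SVP in the gas phase.

Now the single points, one level at a time. The series opens with a barrier of 12.0 kcal/mol in electronic energy above the separated molecules at B3LYP/6-31G(d)//B3LYP-D3(BJ)/def2-SVP in the gas phase. Next stands a barrier of 7.6 kcal/mol in electronic energy above the separated molecules at M06-2X/6-31G(d)//B3LYP-D3(BJ)/def2-SVP in the gas phase. Then comes a barrier of 11.7 kcal/mol in electronic energy above the separated molecules at M06-2X/def2-TZVP//B3LYP-D3(BJ)/def2-SVP in the gas phase. The series closes with a barrier of 4.2 kcal/mol in electronic energy above the separated molecules at PBE0-D3(BJ)/def2-SVP//B3LYP-D3(BJ)/def2-SVP in the gas phase.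

What separates the two sides of the step? The geometry's own level comes to a -54.3 kcal/mol reaction energy in electronic energy between the separate, relaxed molecules of the two sides at B3LYP-D3(BJ)/def2-SVP in the gas phase. Among the single points, the series opens with a -46.5 kcal/mol reaction energy in electronic energy between the separate, relaxed molecules of the two sides at B3LYP/6-31G(d)//B3LYP-D3(BJ)/def2-SVP in the gas phase. Next stands a -57.8 kcal/mol reaction energy in electronic energy between the separate, relaxed molecules of the two sides at M06-2X/6-31G(d)//B3LYP-D3(BJ)/def2-SVP in the gas phase. Then comes a -50.1 kcal/mol reaction energy in electronic energy between the separate, relaxed molecules of the two sides at M06-2X/def2-TZVP//B3LYP-D3(BJ)/def2-SVP in the gas phase, and the series closes with a -62.0 kcal/mol reaction energy in electronic energy between the separate, relaxed molecules of the two sides at PBE0-D3(BJ)/def2-SVP//B3LYP-D3(BJ)/def2-SVP in the gas phase.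

That leaves the question of the differences, taken in the same order of levels. For the opening single point, from B3LYP-D3(BJ)/def2-SVP to B3LYP/6-31G(d)//B3LYP-D3(BJ)/def2-SVP the barrier, counted from the separated molecules, rises by 6.8 kcal/mol; both barriers are in electronic energy in the gas phase. For the next one, from B3LYP-D3(BJ)/def2-SVP to M06-2X/6-31G(d)//B3LYP-D3(BJ)/def2-SVP the barrier, counted from the separated molecules, rises by 2.4 kcal/mol; both barriers are in electronic energy in the gas phase. For the third, from B3LYP-D3(BJ)/def2-SVP to M06-2X/def2-TZVP//B3LYP-D3(BJ)/def2-SVP the barrier, counted from the separated molecules, rises by 6.5 kcal/mol; both barriers are in electronic energy in the gas phase.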